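`C[C:3](C)([OH:6])/[C:4](O)=[CH:5]/N`

A: Two bonds carry this step. C5-O6 forms and C3-O6 breaks, so the hydroxyl group on O6 leaves C3 and ends on C5. The reactant is `C[C:3](C)([OH:6])/[C:4](O)=[CH:5]/N`, the product `C[C:3](C)=[C:4](O)[C@@H:5](N)[OH:6]`.

B: And the carbon chain between the two ends?

A: C4 lies between C3 and C5. As drawn, C4-C5 drops to a single bond and C3-C4 rises to a double bond. C3 keeps its two methyl groups, C4 keeps its own hydroxyl group, and C5 keeps the amino group and takes up O6 beside it.

B: So O6 passes from one end of a chain of three carbons to the other. What do the reacting atoms look like at the saddle point?

A: C3, C4, C5 and O6 form a ring of four atoms there. The saddle point and the minima on both sides of it were optimised at B3LYP-D3(BJ)/def2-SVP. The other levels are single points on those geometries.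

B: Then the questions are plain. How high is the barrier at the level of the geometries? What does each of the other levels do to that number?

A: The convention comes ahead of any number: barriers are counted from the minimum at the reactant end of the path; unless something else is named they are given in electronic energy, in the gas phase, at B3LYP-D3(BJ)/def2-SVP.

B: Begin with the shifts. Take the level of the same name apart from the dispersion term.

A: For that one, going from B3LYP-D3(BJ)/def2-SVP to B3LYP/def2-SVP//B3LYP-D3(BJ)/def2-SVP, in electronic energy in the gas phase, moves the barrier, counted from the minimum at the reactant end of the path, by 0.6 kcal/mol, which counts as about the same.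

B: And the remaining level, with another functional and another basis set?

A: There, going from B3LYP-D3(BJ)/def2-SVP to ωB97M-V/def2-TZVP//B3LYP-D3(BJ)/def2-SVP, in electronic energy in the gas phase, moves the barrier, counted from the minimum at the reactant end of the path, by 0.2 kcal/mol, which counts as about the same.

B: Now the barriers themselves, in the same order of levels.

A: For the passage of O6 through the ring of four atoms, on the geometries optimised at B3LYP-D3(BJ)/def2-SVP, the saddle point's and those of the minima on both sides, the barrier in electronic energy above the minimum at the reactant end of the path in the gas phase comes to 57.1 kcal/mol at B3LYP-D3(BJ)/def2-SVP, 57.7 kcal/mol at B3LYP/def2-SVP and 56.9 kcal/mol at ωB97M-V/def2-TZVP.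

B: One thing is still open. Where does the product end of the path lie against the reactant end?

A: At the level of the geometries the calculation finds a 1.6 kcal/mol reaction energy in electronic energy between the minima at the two ends of the path at B3LYP-D3(BJ)/def2-SVP in the gas phase.

B: And the two single points?

A: One of them has a 1.1 kcal/mol reaction energy in electronic energy between the minima at the two ends of the path at B3LYP/def2-SVP//B3LYP-D3(BJ)/def2-SVP in the gas phase.

B: The other?

A: It comes out with a 1.6 kcal/mol reaction energy in electronic energy between the minima at the two ends of the path at ωB97M-V/def2-TZVP//B3LYP-D3(BJ)/def2-SVP in the gas phase.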